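What bonds change when these two ketenes combine, and how high is the barrier?

Begin with the groups on the reacting atoms, as they are drawn here: `O=[C:7]=[CH2:1].CC([Si](C)(C)C)=[C:2]=[O:5]>>C/C([Si](C)(C)C)=[C:2]1\[CH2:1][C:7](=O)[O:5]1`. In the unsubstituted ketene, C1 carries two hydrogens and a double bond to C7. C7 has no hydrogen; it is bonded to C1 and to its own oxygen atom. In the second ketene, C2 has no hydrogen either. It is double-bonded to O5 on one side and to a further carbon on the other. That neighbouring carbon carries a methyl group and a trimethylsilyl group, and the silicon bears three methyl groups of its own. C2 and C7 are thus each the middle atom of two adjoining double bonds. No formal charge appears anywhere in the drawing.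

Now turn to the product. Its drawing holds a four-membered ring of three carbons and one oxygen. Going round the ring, we pass a carbon with a double bond leading out of the ring, a methylene carbon, a carbonyl carbon and the ring oxygen. Every atom of both ketenes is still present, and the two molecules have become one.

Placing the labels on that ring tells us what must change. C1-C2 forms, joining the methylene end of one ketene to the middle carbon of the other. C7-O5 forms and closes the ring. C1-C7 drops to a single bond, and C2-O5 drops to a single bond as well. C7 keeps its own oxygen as a carbonyl group, and C2 keeps its double bond to the carbon bearing the methyl and trimethylsilyl groups.

Each number in a solvent rests on single points at the gas-phase geometries, in electronic energy at B3LYP-D3(BJ)/def2-SVP, and is set against the gas phase; the barrier is counted from the complex of the two partners; up to 0.5 kcal/mol counts as about the same. For this ring closure, the calculation finds a barrier of 31.8 kcal/mol in the gas phase. The conductor-like model lowers the barrier by 5.9 kcal/mol in acetonitrile and lowers it by 3.1 kcal/mol in toluene. SMD lowers the barrier by 6.7 kcal/mol in acetonitrile and lowers it by 3.4 kcal/mol in toluene. Between the conductor-like model and SMD the barrier differs most for acetonitrile: by 0.8 kcal/mol, SMD's being the lower. By charge is meant the IAO charge. The labelled atoms as drawn are the methylene carbon C1, the carbonyl carbon C7, the ring carbon C2 and the ring oxygen O5: C1-C2 and C7-O5 form, and C1-C7 and C2-O5 each drop to a single bond. At the transition state the labelled atoms bear about as much charge, signs aside, as at the reactant end of the path. In every 100 steps computed alike whose labelled atoms bear about as much charge, signs aside, at the transition state, acetonitrile in the conductor-like model lowers the barrier in 51, raises it in 16 and leaves it about the same in 33: this step belongs to the 51 with the lower barrier; in SMD acetonitrile lowers this step's barrier.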